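Read the drawing before anything else: `C/[N+:7]([O-:5])=[CH:8]/c1ccc(Cl)cc1.N#CC[C:9]#[CH:3]>>C[N:7]1[O:5][C:9](CC#N)=[CH:3][C@H:8]1c1ccc(Cl)cc1`. On the left, N7 carries a methyl group and O5, with the positive charge on N7 and the negative charge on O5. C8 is joined to N7 by a double bond, and it carries one hydrogen and a phenyl ring with chlorine para to C8. On the right, C3 is the terminal alkyne carbon and keeps its hydrogen. C9 is the inner alkyne carbon, and it carries a methylene group that ends in a cyano group. The step drawn here, read from left to right, is a 1,3-dipolar cycloaddition of a nitrone to an alkyne.

Two bonds form: C8-C3 and O5-C9. C8-N7 drops to a single bond, and C3-C9 goes from triple to double. The drawn product has a five-membered ring, read round as N7, O5, C9, C3, C8. Its substituents are easy to place: the methyl group on N7, the chlorophenyl ring on C8, and the cyano-bearing methylene on C9. The formal charges on N7 and O5 are gone as drawn, and C8 is now a stereocentre.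

Conventions for these notes: unless something else is named, an energy here is an electronic energy at B3LYP-D3(BJ)/def2-SVP in the gas phase and a barrier is counted from the complex of the two partners. Likewise, by bond order is meant the Wiberg bond order in the IAO basis, by charge the IAO charge.

Start with the distances C8-C3 and O5-C9. The point at 1% of the stretch of the path in which the bonds change has an electronic energy at B3LYP-D3(BJ)/def2-SVP in the gas phase of 10.5 kcal/mol above the complex of the two partners, with 2.66 Å for C8-C3 (bond order 0.05), 2.46 Å for O5-C9 (0.06).

Where does the transition state lie? 42% of the stretch of the path in which the bonds change lies before the transition state.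

How high is it? The calculation finds a barrier that comes to 21.2 kcal/mol in electronic energy above the complex of the two partners at B3LYP-D3(BJ)/def2-SVP in the gas phase. Right beside it stands a barrier that comes to 22.6 kcal/mol in electronic energy above the complex of the two partners at ωB97M-V/def2-TZVP//B3LYP-D3(BJ)/def2-SVP in the gas phase.

How much of the change in bond order is done at that saddle point? At the transition state the two forming bonds stand, on average, at 33% of their change in bond order; under 40% counts as early and over 60% as late, so it is early; the per cent of the stretch measures something else, the place on the way. Along the path the bonds change in one stage.

Next, look at C8-C3 and O5-C9 once more, on the far side of the saddle point. The point at 50% of the stretch of the path in which the bonds change has an electronic energy at B3LYP-D3(BJ)/def2-SVP in the gas phase of 19.9 kcal/mol above the complex of the two partners, with 2.10 Å for C8-C3 (bond order 0.46), 1.95 Å for O5-C9 (0.45). From the point at 50% of that stretch the energy has 53.3 kcal/mol yet to fall to the minimum at the product end of the path. Over the path as a whole the calculation has a reaction energy that comes to -33.4 kcal/mol in electronic energy between the minima at the two ends of the path at B3LYP-D3(BJ)/def2-SVP in the gas phase.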